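The reaction `C[n:2]1[n:9][c:5](-c2ccco2)[o:8][c:1]1=O>>C[N-:2][N+:9]#[C:5]c1ccco1.O=[C:1]=[O:8]` requires breaking C5-O8 and N2-C1 and forming no new bond between atoms. As drawn, from left to right, this step is a loss of carbon dioxide from a 1,3,4-oxadiazol-2(3H)-one to a nitrile imine. The reactant is a five-membered ring of N2, N9, C5, O8 and C1. C1 is the carbonyl carbon of this ring: it carries an exocyclic oxygen and is bonded to N2 and O8. N2 bears a methyl group and is joined to N9, which is drawn with a double bond to C5. C5 is bonded to O8 and carries a furan ring through the furan carbon next to the furan oxygen. Breaking C5-O8 and N2-C1 cuts the ring into two molecules. One holds C1, O8 and the exocyclic oxygen: this is carbon dioxide, in which C1-O8 rises to a double bond. The other is the nitrile imine, an open chain that runs from the methyl group through N2, N9 and C5 to the furan ring. In it, C5-N9 rises to a triple bond, N9 carries a formal positive charge and N2 a formal negative charge. Barriers are told in electronic energy, at B3LYP-D3(BJ)/def2-SVP; no structure was relaxed in a solvent model: each such model acts on the gas-phase geometries as they are; a barrier is counted from the reactant at its lowest located minimum. For this step a barrier of 51.6 kcal/mol in the gas phase stands beside one of 49.0 kcal/mol in a conductor-like polarizable continuum model of toluene: the change of medium shifts the barrier by -2.6 kcal/mol. With 111 steps of this class counted, a median shift of -2.1 kcal/mol is found, and a span of -2.8 kcal/mol to -1.4 kcal/mol for eight of ten; this step is one of the counted; it lies within that span. If a further step of this class is in question, its barrier in the gas phase less 2.1 kcal/mol stands for the one in the conductor-like model of toluene, plus or minus 0.7 kcal/mol (so far does the span reach from its median); the margin tells how well the one medium's barrier can stand in for the other's, nothing on the continuum model's accuracy. Carried out on this step, the rule gives 51.6 kcal/mol less 2.1 kcal/mol, that is 49.5 kcal/mol; the barrier computed in the conductor-like model of toluene is 49.0 kcal/mol, so that 0.5 kcal/mol lies between the two, inside the margin; without the 2.1 kcal/mol of the rule the gap is 2.6 kcal/mol.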